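`O=[c:2]1[o:5][n:3][c:4](-[c:1]2ccc(Cl)o2)[o:9]1`

Let us start with what stands on the board. We have a five-membered ring made of C2, O5, N3, C4 and O9. C2 carries a carbonyl oxygen outside the ring and sits between the two ring oxygens, O5 and O9. N3 sits between O5 and C4. C4 bears a furan ring through its carbon C1, and the furan has a chlorine on the other carbon beside its ring oxygen.

The step as drawn is `O=[c:2]1[o:5][n:3][c:4](-[c:1]2ccc(Cl)o2)[o:9]1>>O=[C:2]=[O:5].Clc1cc[c:1]([N:3]=[C:4]=[O:9])o1`. The step drawn here, read from left to right, is a loss of carbon dioxide from a dioxazolone to an isocyanate (the Lossen type).

Reading the two sides, we see three bonds break: N3-O5, C2-O9 and C1-C4. One bond forms, C1-N3. So C2 leaves with O5 and its carbonyl oxygen as carbon dioxide, and the furan ends up on nitrogen.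

What should such a step cost? The forecaster reasoned that the weak nitrogen-oxygen bond and a small ring carrying a carbonyl would set the barrier. It argued that the electron-rich furan should be a good migrating group. It expected that group to ease the barrier by donating electron density to nitrogen as the nitrogen-oxygen bond stretches. For the whole step the forecaster reasoned that carbon dioxide and a conjugated isocyanate would be very stable products. It expected the reactant to give up a weak bond and a small ring, so the step should run strongly downhill.

Before we write any number, we fix one convention: energies are given in electronic energy at ωB97M-V/def2-TZVP//B3LYP-D3(BJ)/def2-SVP in the gas phase, unless something else is named, and a barrier is counted from the reactant at its lowest located minimum. The saddle point stands at a barrier of 43.3 kcal/mol in electronic energy above the reactant at its lowest located minimum at ωB97M-V/def2-TZVP//B3LYP-D3(BJ)/def2-SVP in the gas phase. The blind forecast of 30.0 kcal/mol for the barrier in electronic energy above the reactant at its lowest located minimum at ωB97M-V/def2-TZVP//B3LYP-D3(BJ)/def2-SVP in the gas phase lies 13.3 kcal/mol under the calculated value.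

Now we walk through the kinds of energy, starting from that bare value. Next on the board stands a barrier of 40.4 kcal/mol in electronic energy with zero-point energy above the reactant at its lowest located minimum at ωB97M-V/def2-TZVP//B3LYP-D3(BJ)/def2-SVP in the gas phase. Then comes a barrier of 41.0 kcal/mol in enthalpy above the reactant at its lowest located minimum at ωB97M-V/def2-TZVP//B3LYP-D3(BJ)/def2-SVP in the gas phase. For the harmonic treatment we write a barrier of 39.4 kcal/mol in free energy (harmonic, 1 atm) above the reactant at its lowest located minimum at ωB97M-V/def2-TZVP//B3LYP-D3(BJ)/def2-SVP in the gas phase. For the low modes after Grimme we write a barrier of 39.7 kcal/mol in free energy (low modes after Grimme, 1 atm) above the reactant at its lowest located minimum at ωB97M-V/def2-TZVP//B3LYP-D3(BJ)/def2-SVP in the gas phase.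

One more choice remains. A standard state is the reference to which a free energy is referred: a dissolved species is counted at a fixed concentration, a gas at a fixed pressure. The molar state gives us a barrier of 39.4 kcal/mol in free energy (harmonic, 1 M) above the reactant at its lowest located minimum at ωB97M-V/def2-TZVP//B3LYP-D3(BJ)/def2-SVP in the gas phase. With the Grimme low modes we have a barrier of 39.7 kcal/mol in free energy (low modes after Grimme, 1 M) above the reactant at its lowest located minimum at ωB97M-V/def2-TZVP//B3LYP-D3(BJ)/def2-SVP in the gas phase.

Now we follow the step to where it leads. The calculation gives a reaction energy of -47.3 kcal/mol in electronic energy between the minima at the two ends of the path at B3LYP-D3(BJ)/def2-SVP in the gas phase. The path has a reaction energy of -43.3 kcal/mol in electronic energy between the minima at the two ends of the path at ωB97M-V/def2-TZVP//B3LYP-D3(BJ)/def2-SVP in the gas phase. The step shows a reaction energy of -40.4 kcal/mol in electronic energy between the separate, relaxed molecules of the two sides at ωB97M-V/def2-TZVP//B3LYP-D3(BJ)/def2-SVP in the gas phase. The blind forecast of -67.0 kcal/mol for the reaction energy in electronic energy between the separate, relaxed molecules of the two sides at ωB97M-V/def2-TZVP//B3LYP-D3(BJ)/def2-SVP in the gas phase lies 26.6 kcal/mol under the calculated value.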